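`CCNC(=O)Nc1cc2c(-c3ccnc(C)c3)ccc(COC(=O)N3CC[N:7](C)CC3)c2cn1.CNC(=O)[CH2:2][Cl:8]`

I begin with the groups on the reacting atoms. N7 bears a methyl group and two ring methylenes. The other nitrogen of that ring bears a carbamate. C2 is a methylene carbon. It bears Cl8 and the carbonyl of a methylamide. The substrate and the chloroacetamide are drawn like this: `CCNC(=O)Nc1cc2c(-c3ccnc(C)c3)ccc(COC(=O)N3CC[N:7](C)CC3)c2cn1.CNC(=O)[CH2:2][Cl:8]>>CCNC(=O)Nc1cc2c(-c3ccnc(C)c3)ccc(COC(=O)N3CC[N+:7](C)([CH2:2]C(=O)NC)CC3)c2cn1.[Cl-:8]`

As drawn, from left to right, this step is a displacement of halide from an alkyl halide by a tertiary amine.

I commit to the bond changes. N7-C2 forms. C2-Cl8 breaks. In the product N7 carries four carbons and a formal positive charge, and Cl8 is a chloride ion.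

What would one expect from the structures alone? The forecaster reasoned that a neutral pair would give a separated ion pair here. It expected nothing around that pair to support the developing charge. The forecaster argued that the amide carbonyl should help at C2. It thought the amide hydrogen might lean toward the departing chloride. It judged N7 a reasonably good nucleophile with only mild weakening from the distant carbamate. The forecaster expected a late transition state. It reasoned that C2-Cl8 should be stretched well beyond its normal length. It expected N7-C2 to be fairly advanced but clearly longer than the final bond.

Now I turn to the calculation. I want a yardstick for the breaking bond. The calculation has C2-Cl8 at 1.79 Å at the reactant end of the path. Next I look at both reacting bonds. The optimised structure shows lengths of 2.01 Å for N7-C2 and 2.32 Å for C2-Cl8 at the transition state, with an angle N7-C2-Cl8 of 171° at the transition state. The blind forecast of 2.05 Å for N7-C2 at the transition state proved 0.04 Å too long, which counts as a hit. For the leaving side, the forecast of 2.35 Å for C2-Cl8 proved 0.03 Å too long, which counts as a hit. The new bond comes out as N7-C2 at 1.51 Å at the product end of the path.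

How far has each bond changed? Charges are GFN2-xTB charges and bond orders are Wiberg bond orders from GFN2-xTB, on the potential's geometries. I read a bond order of 0.38 for N7-C2 at the transition state and a bond order of 0.49 for C2-Cl8.

Which partner gives electrons? The substrate has given up charge at the transition state, and the chloroacetamide has taken up charge at the transition state.

My final question is the height of the climb. OrbMol v2 mimics ωB97M-V/def2-TZVPD; it is a neural network potential and no DFT calculation; only one starting conformer was followed. Here the level is OrbMol v2 in the gas phase, energies are told in free energy (low modes after Grimme, 1 atm) and a barrier is measured from the complex of the two partners, save where something else is named. The step costs a 31.2 kcal/mol barrier. The blind forecast of 24.0 kcal/mol for the barrier proved 7.2 kcal/mol too low.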